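Cyano groups stand on three of the four reacting carbons in this drawing, and the fourth is a methylene end: `C/[N+:5]([CH2-:7])=[CH:3]/C#N.N#C[C:4]#[C:2]C#N>>C[N:5]1[CH2:7][C:2](C#N)=[C:4](C#N)[C@H:3]1C#N`. The step drawn here, read from left to right, is a 1,3-dipolar cycloaddition of an azomethine ylide to an alkyne.

The ylide has a three-atom core: C7, N5 and C3. C7 is the methylene end, with two hydrogens and a formal negative charge. N5, in the middle, carries the formal positive charge and a methyl group, and it is joined to C7 by a single bond and to C3 by a double bond. C3 bears one hydrogen and one cyano group. In the alkyne, C2 and C4 are joined by a triple bond, and each of them carries one cyano group and nothing else. The molecule has no hydrogen at all.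

Two bonds form between the partners: C3-C4, from the cyano-bearing end of the ylide, and C7-C2, from its methylene end. Each alkyne carbon bears the same group, and the labels fix which one goes where. C4-C2 is a triple bond in the alkyne and a double bond in the product.

The new ring has five atoms: N5, C7, C2, C4 and C3. N5 is now neutral and has single bonds to C3, C7 and its methyl group. C2 and C4 each hold their cyano group on the ring double bond, C7 is a ring methylene, and C3, with its hydrogen and cyano group, is a stereocentre as drawn.

Geometries from B3LYP-D3(BJ)/def2-SVP; on them electronic energies in the gas phase, barriers from the complex of the two partners. The two molecules first bind to a complex that lies 8.5 kcal/mol below them at B3LYP-D3(BJ)/def2-SVP; the saddle point lies above that complex and 6.8 kcal/mol below the separated molecules: hence the barriers here count from the complex. The depth of the complex is no sharp number here: in a double-zeta basis close partners borrow each other's basis functions, and that lowers both the complex and the transition state by a few kcal/mol against the separated molecules. The barrier of this step: 1.7 kcal/mol at B3LYP-D3(BJ)/def2-SVP; 2.0 kcal/mol at B3LYP-D3(BJ)/def2-TZVP; the move, +0.3 kcal/mol. The 137 steps of its class computed alike show +0.9 kcal/mol in the median for that change, eight of ten between +0.2 kcal/mol and +1.4 kcal/mol: this step lies inside that span. What to allow for on a next step of this class computed alike: 0.7 kcal/mol around the barrier at B3LYP-D3(BJ)/def2-SVP with the class's median added, as in eight of ten or more of these steps. On this step itself 1.7 kcal/mol with the median added gives 2.6 kcal/mol, 0.6 kcal/mol from the 2.0 kcal/mol at B3LYP-D3(BJ)/def2-TZVP: within that allowance; without the median added the miss is 0.3 kcal/mol; this step is one of the 137 steps counted.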